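Two bonds carry the step `C[C:10]([CH3:4])=[C:1](C)[N-:5][N+:6]#[C:3]C1CC1>>C[C:10](=[CH2:4])/[C:1](C)=[N:5]\[N:6]=[CH:3]\C1CC1`: H4-C3 forms and H4-C4 breaks. H4 starts on C4, a methyl carbon attached to C10, and ends on C3, the nitrile carbon, which also bears the cyclopropyl group. Between these two carbons the chain runs through C10, C1, N5 and N6. The reactant carries a formal negative charge on N5 and a formal positive charge on N6, and the drawn product has neither charge. Along the chain the drawn bonding rearranges: C4-C10 rises to a double bond, C10-C1 drops to a single bond, C1-N5 rises to a double bond, and N6-C3, drawn triple in the reactant, drops to a double bond. The other methyl group on C10, the methyl group on C1 and the cyclopropyl group take no part in these drawn changes. The step drawn here, read from left to right, is a [1,6] shift of hydrogen from a methyl group, cis to the dipole on the far carbon of the vinyl group, to the nitrile carbon of an N-vinyl nitrile imine, giving an azine. This shift is one of two rival steps of this nitrile imine, and this calculation does not show it to beat the other, ring closure to a 4H-pyrazole.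

The saddle point and the minima on both sides were optimised at B3LYP-D3(BJ)/def2-SVP in the gas phase, and every other level here is a single point on those structures. How high does the saddle point lie above the reactant? What reaction energy stands beside that barrier? And how far do these numbers differ from level to level? Unless something else is named, an energy here is an electronic energy at B3LYP-D3(BJ)/def2-SVP in the gas phase and a barrier is counted from the reactant at its lowest located minimum. The optimised structures give a barrier of 23.3 kcal/mol at B3LYP-D3(BJ)/def2-SVP in the gas phase, in electronic energy, above the reactant at its lowest located minimum. For the whole step, the same structures yield a reaction energy of -19.3 kcal/mol at B3LYP-D3(BJ)/def2-SVP in the gas phase, in electronic energy, between the reactant and the product, each at its lowest located minimum.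

The first single point uses M06-2X/6-31G(d). Here the calculation places the saddle point at a barrier of 24.9 kcal/mol at M06-2X/6-31G(d)//B3LYP-D3(BJ)/def2-SVP in the gas phase, in electronic energy, above the reactant at its lowest located minimum. The two ends of the step are separated by a reaction energy of -23.7 kcal/mol at M06-2X/6-31G(d)//B3LYP-D3(BJ)/def2-SVP in the gas phase, in electronic energy, between the reactant and the product, each at its lowest located minimum. In electronic energy in the gas phase, the change from B3LYP-D3(BJ)/def2-SVP to M06-2X/6-31G(d)//B3LYP-D3(BJ)/def2-SVP raises the barrier, counted from the reactant at its lowest located minimum, by 1.6 kcal/mol.

The second single point uses ωB97X-D/6-311+G(d,p). On the same structures, the saddle point now comes out with a barrier of 23.5 kcal/mol at ωB97X-D/6-311+G(d,p)//B3LYP-D3(BJ)/def2-SVP in the gas phase, in electronic energy, above the reactant at its lowest located minimum. The two ends of the step are now separated by a reaction energy of -25.8 kcal/mol at ωB97X-D/6-311+G(d,p)//B3LYP-D3(BJ)/def2-SVP in the gas phase, in electronic energy, between the reactant and the product, each at its lowest located minimum. In electronic energy in the gas phase, the change from B3LYP-D3(BJ)/def2-SVP to ωB97X-D/6-311+G(d,p)//B3LYP-D3(BJ)/def2-SVP moves the barrier, counted from the reactant at its lowest located minimum, by 0.2 kcal/mol: the two values count as about the same.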